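The step as drawn is `CC1(C)CC(=O)[N-:9][N+:7]1=[CH2:6].C[N:8]=[CH2:5]>>CC1(C)CC(=O)[N:9]2[N:7]1[CH2:6][CH2:5][N:8]2C`. Reading it as I read any scheme, I look at what hangs on the reacting atoms. On the left partner, N9 carries the negative charge and sits on the carbonyl carbon of a five-membered ring. N7 carries the positive charge, and it holds the ring carbon with two methyl groups as well as the methylene end C6. N7 and N9 are bonded to each other inside that ring. The imine on the right is a plain one: N8 bears one methyl group, and C5 is a methylene carbon with two hydrogens.

To reach the product, two bonds form, C6-C5 and N9-N8. C6-N7 and C5-N8 each drop to a single bond. The product has a second five-membered ring, made of N7, C6, C5, N8 and N9, and it shares the N7-N9 bond with the old ring. The two methyl groups stay on their carbon, and the carbonyl group stays on N9.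

The step drawn here, read from left to right, is a 1,3-dipolar cycloaddition of an azomethine imine to an imine. This way round is one of two ways in which these two partners could add; calculation alone does not settle which way such partners take in an experiment.

The saddle point and the minima on both sides were optimised at B3LYP-D3(BJ)/def2-SVP, and at that saddle point the reacting atoms form a ring of five atoms, in the exo arrangement. Every other level here is a single point on those geometries. For anyone planning a reaction from a paper, two things are open. How high is the barrier at each level? How far apart do the levels put it?

What follows is electronic energy at B3LYP-D3(BJ)/def2-SVP in the gas phase, with each barrier counted from the separated molecules, wherever nothing else is named. Taking the other levels in turn, with B3LYP-D3(BJ)/def2-SVP as the reference, B3LYP-D3(BJ)/def2-TZVP//B3LYP-D3(BJ)/def2-SVP gives a barrier, counted from the separated molecules, that is 6.1 kcal/mol higher, in electronic energy in the gas phase. Next, with B3LYP-D3(BJ)/def2-SVP as the reference, PBE0-D3(BJ)/def2-SVP//B3LYP-D3(BJ)/def2-SVP gives a barrier, counted from the separated molecules, that is 2.1 kcal/mol lower, in electronic energy in the gas phase. And for the third level, with B3LYP-D3(BJ)/def2-SVP as the reference, ωB97X-D/def2-TZVP//B3LYP-D3(BJ)/def2-SVP gives a barrier, counted from the separated molecules, that is 7.0 kcal/mol higher, in electronic energy in the gas phase.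

Now for the barriers themselves: with the saddle point and the minima on both sides kept as optimised at B3LYP-D3(BJ)/def2-SVP, the barrier in electronic energy above the separated molecules in the gas phase comes to 9.7 kcal/mol at B3LYP-D3(BJ)/def2-SVP, 15.8 kcal/mol at B3LYP-D3(BJ)/def2-TZVP, 7.6 kcal/mol at PBE0-D3(BJ)/def2-SVP and 16.7 kcal/mol at ωB97X-D/def2-TZVP.

The other number a chemist wants from a step is what separates its two ends, reactants and product. What does each level make of that? The calculation arrives at a reaction energy that comes to -17.2 kcal/mol between the separate, relaxed molecules of the two sides, in electronic energy at B3LYP-D3(BJ)/def2-SVP in the gas phase. Next comes a reaction energy that comes to -9.0 kcal/mol between the separate, relaxed molecules of the two sides, in electronic energy at B3LYP-D3(BJ)/def2-TZVP//B3LYP-D3(BJ)/def2-SVP in the gas phase. Then comes a reaction energy that comes to -26.5 kcal/mol between the separate, relaxed molecules of the two sides, in electronic energy at PBE0-D3(BJ)/def2-SVP//B3LYP-D3(BJ)/def2-SVP in the gas phase. The fourth figure is a reaction energy that comes to -18.2 kcal/mol between the separate, relaxed molecules of the two sides, in electronic energy at ωB97X-D/def2-TZVP//B3LYP-D3(BJ)/def2-SVP in the gas phase.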